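In `CCC[C:1](=[O:9])[CH:2]=[C:7]=[O:3].C[C:8]#[CH:4]>>CCC[c:1]1[o:9][c:8](C)[cH:4][c:7](=[O:3])[cH:2]1` the bonds to make are O9-C8 and C7-C4, and nothing breaks outright. As drawn, from left to right, this step is a [4+2] cycloaddition of an alpha-oxoketene with an alkyne to a 4H-pyran-4-one. The oxoketene `CCC[C:1](=[O:9])[CH:2]=[C:7]=[O:3]` has C7 as its ketene carbon, double-bonded to O3 and to C2. C2 carries one hydrogen and links to C1, a ketone carbon that bears O9 and a propyl chain. The alkyne `[CH:4]#[C:8]C` has a terminal C4 with one hydrogen, and C8 carries the methyl group. O9-C8 joins the ketone oxygen to the methyl-bearing alkyne carbon, and C7-C4 joins the ketene carbon to the terminal alkyne carbon. O9-C1 drops to a single bond, C2-C7 drops to a single bond, and C1-C2 rises to a double bond. C8-C4 is triple in the alkyne and double in a localised drawing of the product `CCC[c:1]1[cH:2][c:7](=[O:3])[cH:4][c:8](C)[o:9]1`. That product has a six-membered ring through O9, C1, C2, C7, C4 and C8, with O3 as the carbonyl oxygen on C7, the propyl chain on C1 and the methyl group on C8. The barriers told here are electronic energies, all at B3LYP-D3(BJ)/def2-SVP; as its zero a barrier has the separated molecules; the geometries are those optimised in the gas phase, and a solvent model enters by single-point energies on them. The barrier of this step is 12.2 kcal/mol in the gas phase, 13.7 kcal/mol in a conductor-like polarizable continuum model of toluene, a shift of +1.5 kcal/mol with the change of medium. With 277 steps of this class counted, the shifts centre on a median of +1.4 kcal/mol, with eight of ten inside +0.8 kcal/mol to +1.8 kcal/mol; this step is one of the counted; it lies within that span. With a further step of the class in view, the barrier in the gas phase plus 1.4 kcal/mol serves as the estimate of the one in the conductor-like model of toluene, in most cases within 0.6 kcal/mol, the span's greatest distance from the median; the margin takes up the spread of the shift: how near a continuum model comes to a real solvent is another matter. Worked through for this step, 12.2 kcal/mol plus 1.4 kcal/mol equals 13.6 kcal/mol, and the calculation in the conductor-like model of toluene has 13.7 kcal/mol; the two lie 0.1 kcal/mol apart, inside the margin; the barrier in the gas phase, left as it is, lies 1.5 kcal/mol from the value computed in the conductor-like model of toluene.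

How often such an estimate holds was counted on some computed cases of the class; for further cases it may hold less often.

This step's gas-phase barrier is better taken from ωB97M-V/def2-TZVP, which on the same geometries gives 19.7 kcal/mol.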